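Bonds to make and break in `N[C@@H:6]([OH:5])[C@@H:9](N)[OH:2]>>N[C@H:6]([OH:2])[C@H:9](N)[OH:5]`: C9-O5 and C6-O2 form, C9-O2 and C6-O5 break. A class here gathers steps in which the same bonds change; in this step two carbon-oxygen bonds form and two carbon-oxygen bonds break; its fellow members are steps that start from one molecule, from two public data sets, recomputed here. The class takes in which changing bonds share an atom and leaves out all else in a structure; in size the members go up to 9 non-hydrogen atoms.

Notes on the drawing. The reactant is a neutral open chain of two carbons, C6 bonded to C9, with no formal charge on any atom. Each carbon carries one amino group, one hydroxyl group and one hydrogen, and each is a stereocentre as drawn. O5 is the hydroxyl oxygen on C6 and O2 is the hydroxyl oxygen on C9. The two ends of the chain bear the same set of groups. C6 and C9 are the only carbons in the molecule, and O2 and O5 are its only oxygens, so every carbon and every oxygen here is a reacting atom. At the saddle point the reacting atoms C6, O5, C9 and O2 make a ring of four atoms. The product is again an open chain of two carbons, and its new bonds put the hydroxyl groups on exchanged carbons: C6 now bears O2 and C9 now bears O5. The stereo marks at both carbons are inverted as drawn, and the plain structure of the product is the mirror image of the reactant.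

Electronic energies in the gas phase, barriers from the minimum at the reactant end of the path; both levels on geometries from B3LYP-D3(BJ)/def2-SVP. The barrier of this step: 87.9 kcal/mol at B3LYP-D3(BJ)/def2-SVP; 87.7 kcal/mol at ωB97M-V/def2-TZVP; the move, -0.2 kcal/mol. That move has a median of +3.4 kcal/mol in its class (127 steps computed alike) and runs from +0.9 kcal/mol to +5.3 kcal/mol in eight of ten: this step lies under the lower end of that span. Add the class's median to a barrier at B3LYP-D3(BJ)/def2-SVP: in eight of ten or more of these steps the sum lay within 2.5 kcal/mol of the barrier at ωB97M-V/def2-TZVP; on a next step of the class allow for as much. If nothing is added, this step's barrier at B3LYP-D3(BJ)/def2-SVP is 0.2 kcal/mol off the one at ωB97M-V/def2-TZVP; the sum with the median, 91.3 kcal/mol, is 3.6 kcal/mol off, outside the allowance; here the barrier at B3LYP-D3(BJ)/def2-SVP taken as it is lies nearer than the sum. The 127 steps counted include this step.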